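`CC[N:8]=[N+:3]=[N-:9].c1cncc(C[C:4]#[CH:6])c1>>CC[n:8]1[n:3][n:9][cH:6][c:4]1Cc1cccnc1`

`C=C[N:8]=[N+:3]=[N-:9].c1cncc(C[C:4]#[CH:6])c1>>C=C[n:8]1[n:3][n:9][cH:6][c:4]1Cc1cccnc1`

Each of the two reactions drawn here, read from left to right, is a 1,3-dipolar cycloaddition of an azide to an alkyne.

Common to the ethyl member and the vinyl member is the alkyne, whose end carbon C6 carries a hydrogen. Its inner carbon C4 carries a methylene group, which joins it to a pyridine ring at the ring carbon two bonds from the ring nitrogen. Common to both as well is the azide chain of three nitrogens, N8, N3 and N9, drawn with a formal positive charge on the central atom N3 and a formal negative charge on the end atom N9. In both members two bonds form, N8-C4 and N9-C6, and none is drawn as breaking. The one group that is changed stands on N8, the substituted end of the azide chain. In the ethyl member it is a saturated ethyl group; in the vinyl member it is a vinyl group with its own carbon-carbon double bond. Either way the group is attached directly to an atom that takes on a new bond, N8 being the partner of C4. Each product is a triazole, a five-membered ring of N8, N3, N9, C6 and C4, in which these atoms keep their substituents.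

For either member a barrier is the height above the separated molecules; no lower barrier is named where the two lie within 1.0 kcal/mol; the kind of energy and the level stay the same throughout: electronic energy, at B3LYP-D3(BJ)/def2-SVP; the geometries come from the gas phase for both media. In the gas phase the calculation gives 10.2 kcal/mol for the ethyl member and 12.0 kcal/mol for the vinyl member; the ethyl member's is the lower by 1.8 kcal/mol. For the ethyl member the barrier in a conductor-like polarizable continuum model of toluene is 11.8 kcal/mol, for the vinyl member it is 13.0 kcal/mol; the gap is 1.2 kcal/mol, and the lower barrier is the ethyl member's. Between the gas phase and the conductor-like model of toluene the two barriers move by +1.6 kcal/mol (the ethyl member) and +1.0 kcal/mol (the vinyl member); the gap between the two, counted as the vinyl member's barrier less the ethyl member's, changes from +1.8 kcal/mol to +1.2 kcal/mol, by 0.6 kcal/mol. With 510 pairs of 385 reactions of this class counted, by size, the median move is 1.1 kcal/mol for a barrier and 0.2 kcal/mol for a gap, and eight gaps of ten move by 0.5 kcal/mol or less; counted over the 267 pairs whose gap is called in the gas phase: the same order in the conductor-like model of toluene in 241, the other order in none, too close to call in 26; this pair is among those counted. When a further pair of the class is taken up, what the gap is in the gas phase serves as the estimate in the conductor-like model of toluene, and eight of ten stay within 0.5 kcal/mol of that; the barriers themselves move at least twice as far: 1.1 kcal/mol in the median against 0.2 kcal/mol; these numbers leave aside how near the continuum model comes to the truth. Worked on this pair: a move of 0.6 kcal/mol, beyond the allowance of 0.5 kcal/mol; the ethyl member has the lower barrier in the gas phase and in the conductor-like model of toluene alike: the order holds.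

How often such an estimate holds was counted on some computed cases of the class; for further cases it may hold less often.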